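`CC(C)(C)[N:7]=[N+:2]=[N-:9].C[C:8]#[C:6]Br>>CC(C)(C)[n:7]1[n:2][n:9][c:8](C)[c:6]1Br`

`c1ccc(C[N:7]=[N+:2]=[N-:9])cc1.C[C:8]#[C:6]Br>>C[c:8]1[n:9][n:2][n:7](Cc2ccccc2)[c:6]1Br`

One class holds both reactions shown: taken from left to right as drawn, either one is a 1,3-dipolar cycloaddition of an azide to an alkyne.

The tert-butyl member and the benzyl member start from one and the same alkyne, with a methyl group on C8 and a bromine on C6. Beside it on the left-hand side stands an organic azide, the open chain N7, N2, N9, with N9 at the free end. The right-hand side of each reaction is a single molecule: a five-membered ring of N7, N2, N9, C8 and C6, with the bromine on C6 and the methyl group on C8. Two bonds are new on that side, N7-C6 and N9-C8, and they close the ring. No pair of bonded atoms comes apart. The triple bond between C6 and C8 is gone, those two atoms now being neighbours in the ring, and the drawn double bonds of the azide chain are gone as well, along with its plus charge on N2 and minus charge on N9. One group is changed: the tert-butyl member has a tert-butyl group on N7, the benzyl member a benzyl group. On both sides of each reaction that group sits directly on N7, an atom that takes a new bond. In the benzyl member its methylene carbon is the atom attached to N7, and the phenyl ring hangs on that carbon.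

Only the medium changes; the reaction energies stay electronic and at B3LYP-D3(BJ)/def2-SVP; the structures of reactants and products were optimised once, in the gas phase, and both media use them; which member has the lower, that is the more negative, reaction energy is said only for differences above 1.0 kcal/mol; either member's reaction energy is a difference between the separate, relaxed molecules of the two sides: right-hand side less left-hand side.

Taken in the gas phase, the reaction energy is -73.3 kcal/mol in the tert-butyl member's case and -77.8 kcal/mol in the benzyl member's; the difference comes to 4.5 kcal/mol, and the lower value belongs to the benzyl member.

The tert-butyl member's reaction energy in a conductor-like polarizable continuum model of toluene amounts to -73.5 kcal/mol, the benzyl member's to -78.0 kcal/mol: the benzyl member is lower in reaction energy by 4.5 kcal/mol.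

The difference, the benzyl member's reaction energy less the tert-butyl member's, is itself a reaction energy: that of a formal exchange, the benzyl member's reaction run forwards and the tert-butyl member's run backwards.

The step from the gas phase to the conductor-like model of toluene changes the reaction energy of the tert-butyl member by -0.2 kcal/mol and that of the benzyl member by -0.2 kcal/mol: the difference stays at -4.5 kcal/mol, the same to the tenth.

For this class the count runs over 420 pairs, which draw on 327 reactions: one reaction energy shifts by 0.6 kcal/mol and a pair's difference by 0.2 kcal/mol (median sizes); in eight pairs out of ten the difference changes by 0.6 kcal/mol at most; for the 264 pairs that can be ranked in the gas phase, the ranking in the conductor-like model of toluene is the same in 237, reversed in none and too close to call in 27; this pair was itself counted.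

On a further pair from this class, the difference in the conductor-like model of toluene can be put equal to the one in the gas phase, a rule that is off by 0.6 kcal/mol or less eight times out of ten; the ranking is kept in 237 of 264 ranked pairs; single reaction energies are shifted at least twice as much, 0.6 kcal/mol against 0.2 kcal/mol in the median; the counts compare one setting with the other and give no verdict on the continuum model.

The rule holds exactly here: the difference is the same to the tenth at both settings; the ranking is the same both times: the benzyl member lies lower in the gas phase and in the conductor-like model of toluene.

How often such an estimate holds was counted on some computed cases of the class; for further cases it may hold less often.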